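Groups first, read straight off the drawing of the ketone `CC(C)(C)[C:7]1=[CH:6][C@@H:8](C)[C:2](=[O:9])[CH2:4]1`. C7 carries a tert-butyl group and no hydrogen. C8 carries a methyl group and one hydrogen, and it is a stereocentre as drawn. C6 has one hydrogen, C4 has two, and C2 has none: it is the carbonyl carbon, double-bonded to O9. Walking round the ring gives C2, C4, C7, C6, C8 and back to C2, five carbons in all, with the ring double bond between C6 and C7. The carbonyl carbon therefore has two different neighbours: C4 is a methylene carbon, and C8 is the carbon with the methyl group. C4 is bonded to C7, the carbon with the tert-butyl group, and C8 is bonded to C6. The reaction as drawn is `CC(C)(C)[C:7]1=[CH:6][C@@H:8](C)[C:2](=[O:9])[CH2:4]1>>CC(C)(C)[C:7](/[CH:6]=[CH:8]/C)=[CH2:4].[C-:2]#[O+:9]`. As drawn, from left to right, this step is a cheletropic loss of carbon monoxide from a cyclic ketone to a diene.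

Two products leave: the open-chain diene `[CH2:4]=[C:7](/[CH:6]=[CH:8]/C)C(C)(C)C` and carbon monoxide `[C-:2]#[O+:9]`. Two bonds break, C8-C2 and C4-C2, both at the carbonyl carbon, and that takes C2 and O9 out of the ring as carbon monoxide. No bond forms between atoms that were apart in the ketone. The remaining changes all lie in bonds already present. C8-C6 rises to a double bond. C7-C4 rises to a double bond. C6-C7 drops to a single bond. C2-O9 goes from the drawn double bond to the triple bond of `[C-:2]#[O+:9]`, with a formal minus charge on C2 and a formal plus charge on O9. In the diene, C4, C7, C6 and C8 make a chain of four carbons with a double bond at each end and a single bond in the middle. C4 is now a methylene end and still has its two hydrogens. C7 keeps the tert-butyl group. C8 keeps its methyl group and its hydrogen, but it is no longer a stereocentre. The C8-C6 double bond is drawn trans, with the methyl group on C8 and the carbon C7 on opposite sides.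

How far a bond has come means the share that it has made of its change in Wiberg bond order between the path's two ends; energies are electronic, at B3LYP-D3(BJ)/def2-SVP, in the gas phase, counted from the minimum at the reactant end of the path. 53.5 kcal/mol up to the saddle point, +29.2 kcal/mol from end to end of the path. The saddle point has C8-C2 at 2.15 Å (bond order 0.38) and C4-C2 at 2.09 Å (bond order 0.42). There the two breaking bonds have come 58% of their way on the mean; in its class, 333 steps computed alike, the median is 58% and eight of ten lie between 56% and 60%: this step lies inside that span. These steps split at their median reaction energy, +28.4 kcal/mol: the less uphill half has its saddle points at a median of 57%, the other half at 58%: within a point of each other: in this class the two halves do not part; this step is of the more uphill half. Three classes, computed alike and ordered by their median reaction energies, each with that median and, behind it, the median of how far the bonds have come at its saddle points: a 1,3-dipolar cycloaddition of an azomethine imine to an alkene, 120 steps: -37.5 kcal/mol, 31%; a 6 pi electrocyclic ring closure, 174 steps: -22.7 kcal/mol, 40%; this step's class, 333 steps: +28.4 kcal/mol, 58%. On a next step of this step's class allow for 2 points to either side of the class's median: eight of ten or more of its steps lie within that.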